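`[H]/[C-:3]=[NH+:5]/C#N.O[CH2:9]O`

Two bonds have to be made, C3-H9 and C9-C3, and one has to be broken, C9-H9. The step reads `[H]/[C-:3]=[NH+:5]/C#N.O[CH2:9]O>>N#C[NH:5][CH2:3][CH:9](O)O`. In `[H]/[C-:3]=[NH+:5]/C#N` the carbon C3 carries a hydrogen and a formal negative charge and is drawn with a double bond to N5, which bears a hydrogen, a formal positive charge and the cyano group. In `O[CH2:9]O` the carbon C9 holds two hydroxyl groups and two hydrogens, one of them H9. In the product `N#C[NH:5][CH2:3][CH:9](O)O` C3 stands between C9 and H9, so C3 has entered the bond C9-H9. The bond C3-N5 drops to a single bond, and the formal charges on C3 and N5 are gone. At the saddle point C3, C9 and H9 form a three-membered ring of reacting atoms, while C3-N5 lies outside that ring.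

The saddle point and the minima on both sides were optimised at B3LYP-D3(BJ)/def2-SVP in the gas phase; each of the other levels is a single point on those structures. How high is the barrier to this insertion, and by how much does the number differ when the energy is evaluated at one of the other levels? For what comes next, energies are given in electronic energy at B3LYP-D3(BJ)/def2-SVP in the gas phase, unless something else is named, and a barrier is counted from the separated molecules.

The shifts are taken one level at a time, beginning with the level that keeps the basis set of the geometry. In the calculation, going from B3LYP-D3(BJ)/def2-SVP to B3LYP/def2-SVP//B3LYP-D3(BJ)/def2-SVP, in electronic energy in the gas phase, raises the barrier, counted from the separated molecules, by 4.4 kcal/mol. The next two levels share a basis set of their own. For the one, going from B3LYP-D3(BJ)/def2-SVP to M06-2X/def2-TZVP//B3LYP-D3(BJ)/def2-SVP, in electronic energy in the gas phase, raises the barrier, counted from the separated molecules, by 10.1 kcal/mol. For the other, going from B3LYP-D3(BJ)/def2-SVP to ωB97M-V/def2-TZVP//B3LYP-D3(BJ)/def2-SVP, in electronic energy in the gas phase, raises the barrier, counted from the separated molecules, by 11.6 kcal/mol.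

The barriers themselves come in the same order. At the geometry's own level the insertion has a barrier of 3.9 kcal/mol in electronic energy above the separated molecules at B3LYP-D3(BJ)/def2-SVP in the gas phase. The single point with the same basis set yields a barrier of 8.4 kcal/mol in electronic energy above the separated molecules at B3LYP/def2-SVP//B3LYP-D3(BJ)/def2-SVP in the gas phase. Next comes a barrier of 14.0 kcal/mol in electronic energy above the separated molecules at M06-2X/def2-TZVP//B3LYP-D3(BJ)/def2-SVP in the gas phase. The remaining single point assigns the step a barrier of 15.5 kcal/mol in electronic energy above the separated molecules at ωB97M-V/def2-TZVP//B3LYP-D3(BJ)/def2-SVP in the gas phase.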